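The reactant in `CC(C)=[C:5]1[O:8][C:9](=O)[C@H:2]1c1ncco1>>CC(C)=[C:5]=[O:8].O=[C:9]=[CH:2]c1ncco1` is a four-membered ring of C2, C5, O8 and C9, and each ring carbon carries something of its own. C5 bears an exocyclic double bond to a carbon with two methyl groups. C9 bears a carbonyl oxygen. C2 bears one hydrogen and an oxazole ring, attached through the oxazole carbon that stands between the ring nitrogen and the ring oxygen. O8 links C5 to C9 and carries nothing further. C2 is the one stereocentre of the reactant as drawn.

The step drawn here, read from left to right, is a [2+2] cycloreversion of a 4-alkylidene beta-lactone to two ketenes.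

Across the arrow, the ring opens along two opposite edges: C2-C5 breaks, and C9-O8 breaks. These two bonds share no atom. The other two edges of the ring survive, one in each product. C2-C9 rises to a double bond, and O8-C5 rises to a double bond. One product is `CC(C)=[C:5]=[O:8]`, in which C5 bears two double bonds, one to the carbon with the two methyl groups and one to O8. The other is `O=[C:9]=[CH:2]c1ncco1`, in which C9 bears two double bonds, one to its carbonyl oxygen and one to C2. C2 keeps its hydrogen and its oxazole ring, and as drawn it is a stereocentre no longer. The oxazole ring and the two methyl groups stand unchanged on both sides of the arrow.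

Both barriers are electronic energies in the gas phase, counted from the reactant at its lowest located minimum, on geometries from B3LYP-D3(BJ)/def2-SVP. 55.4 kcal/mol at B3LYP-D3(BJ)/def2-SVP, 52.1 kcal/mol at B3LYP-D3(BJ)/def2-TZVP: this step's barrier moves by -3.3 kcal/mol between the two. That move has a median of -4.1 kcal/mol in its class (42 steps computed alike) and runs from -4.5 kcal/mol to -3.4 kcal/mol in eight of ten: this step lies over the upper end of that span. In eight of ten or more of these steps the class's median, added to the barrier at B3LYP-D3(BJ)/def2-SVP, gave the barrier at B3LYP-D3(BJ)/def2-TZVP to within 0.7 kcal/mol: on a next step of the class computed alike allow for that much. This step's own sum, 51.3 kcal/mol, misses its barrier at B3LYP-D3(BJ)/def2-TZVP by 0.8 kcal/mol: more than the allowance; taken as it is, the barrier at B3LYP-D3(BJ)/def2-SVP misses that at B3LYP-D3(BJ)/def2-TZVP by 3.3 kcal/mol; this step is one of the 42 steps counted. With the geometries unchanged, a better level, ωB97M-V/def2-TZVP, gives this step a barrier of 59.6 kcal/mol.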